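`CC[C@H:9]1[C:5](=O)[C:2](OC)=[C:7]1OC`

Notes to self, starting with the groups. The reactant is a four-membered ring of four carbons. C5 is the carbonyl carbon. C2 and C7 share the ring double bond, and each bears a methoxy group. C9 is a stereocentre with an ethyl group and one hydrogen, and it is bonded to both C5 and C7, so the ring closes there.

The reaction as drawn is `CC[C@H:9]1[C:5](=O)[C:2](OC)=[C:7]1OC>>CC/[CH:9]=[C:7](/OC)[C:2](OC)=[C:5]=O`.

One molecule goes in and one comes out, so the two sides are isomers. Go through the bonds in turn. C5-C9 breaks, and that single break removes the ring. No new bond forms between atoms that were apart. The four carbons now make an open chain, running C9, C7, C2, C5. The other changes are all in bond order. C5-C2 rises to a double bond. C7-C9 rises to a double bond. C2-C7 drops to a single bond.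

Now the neighbours of each atom in the product. C5 keeps its oxygen and has C2 as its only other partner, so it stands in the middle of a ketene, doubly bonded on both sides. C2 keeps its methoxy group and is the substituted end of that ketene. C7 keeps its methoxy group too. C9 keeps the ethyl group and the hydrogen, and it stops being a stereocentre: it is now an alkene carbon. As drawn, the ethyl group and the methoxy group on C7 stand on opposite sides of that alkene. The carbonyl oxygen, both methoxy groups and the ethyl group come through with their own bonds unchanged.

So the open question is the height of the saddle point between the ring and the chain.

Energies are electronic, at B3LYP-D3(BJ)/def2-SVP; the barrier is counted from the minimum at the reactant end of the path; each number in a solvent rests on single points at the gas-phase geometries and is set against the gas phase; 0.5 kcal/mol or less counts as about the same.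

In the calculation, opening the ring comes with a barrier of 30.2 kcal/mol in the gas phase.

Acetonitrile raises the barrier by 1.3 kcal/mol in the conductor-like model and raises it by 1.3 kcal/mol in SMD.

Toluene raises the barrier by 0.7 kcal/mol in the conductor-like model and raises it by 0.9 kcal/mol in SMD.

In the conductor-like model the barrier comes out 0.6 kcal/mol higher in acetonitrile than in toluene.

Charges are IAO charges.

The labelled atoms are C2, C5, C7 and C9, the ring carbons as drawn: C5-C9 breaks, C5-C2 rises to a double bond, C7-C9 rises to a double bond, and C2-C7 drops to a single bond.

The labelled atoms bear 0.11 e more charge, whatever its sign, at the transition state than at the reactant end of the path.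

Take 100 steps computed alike whose labelled atoms bear over 0.10 e more charge, signs aside, at the transition state: acetonitrile in the conductor-like model lowers the barrier in 64 of them, leaves it about the same in 20 and raises it in 16; this step is among the 16 with the higher barrier; in SMD acetonitrile raises this step's barrier.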